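`N[C:7](O)=[O:5].C[C:6](C)=[NH:9]`

An amino group and a hydroxyl group sit on C7, which also carries O5 by a double bond; two methyl groups sit on C6, which carries N9 by a double bond, and N9 bears one hydrogen: `N[C:7](O)=[O:5].C[C:6](C)=[NH:9]>>C[C:6]1(C)[O:5][C:7](N)(O)[NH:9]1`.

The steps of one class all share one pattern of changing bonds between the same elements; in this step a carbon-nitrogen bond forms, a carbon-oxygen bond forms, a carbon-nitrogen double bond becomes a single bond and a carbon-oxygen double bond becomes a single bond; the members are steps that start from two molecules, taken from a public data set and computed anew. The class takes in which changing bonds share an atom and leaves out all else in a structure; in size the members go up to 9 non-hydrogen atoms.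

Which molecules meet here? The one that holds C7 is carbamic acid, and the one that holds C6 is the imine of acetone. Each brings one double bond from carbon to a heteroatom, and neither molecule has a ring as drawn.

Which bonds change, and between which atoms? N9 of the imine joins C7 of the acid: N9-C7 forms. O5 of the acid joins C6 of the imine: C6-O5 forms. C7-O5 drops to a single bond, and C6-N9 drops to a single bond. Both new bonds run from one molecule across to the other. At the saddle point the reacting atoms form a ring of four atoms.

What is new in the product? It has a four-membered ring with one oxygen and one nitrogen in it. C7 now bears four single bonds to heteroatoms: O5, N9, the amino nitrogen and the hydroxyl oxygen. C6 now bears O5 and N9 beside two methyl groups.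

Counted from the separated molecules: electronic energies, gas phase, geometries from B3LYP-D3(BJ)/def2-SVP throughout.

At B3LYP/def2-SVP this step's barrier is 53.4 kcal/mol, at B3LYP-D3(BJ)/def2-SVP 48.0 kcal/mol: a move by -5.4 kcal/mol. The 88 steps of its class computed alike show -4.7 kcal/mol in the median for that change, eight of ten between -5.9 kcal/mol and -3.9 kcal/mol: this step lies inside that span. For a next step of this class computed alike, add the class's median to its barrier at B3LYP/def2-SVP and allow 1.2 kcal/mol either way for the barrier at B3LYP-D3(BJ)/def2-SVP: of the steps counted, eight of ten or more bear that out. This step itself: 53.4 kcal/mol at B3LYP/def2-SVP against 48.0 kcal/mol at B3LYP-D3(BJ)/def2-SVP, 5.4 kcal/mol apart; with the median added 48.7 kcal/mol, 0.7 kcal/mol apart: within the allowance. This step belongs to the 88 steps counted.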